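`C/[N:5]=[C:1](\C)[O:2][c:9]1cccc(C2CC2)c1`

A: Start with what is drawn. N5 carries a methyl group and is double-bonded to C1. C1 carries a second methyl group and is single-bonded to O2. O2 is bonded to C9, a carbon of an aryl ring that has a cyclopropyl group in the meta position.

B: And the step as drawn?

A: The drawn step is `C/[N:5]=[C:1](\C)[O:2][c:9]1cccc(C2CC2)c1>>C[N:5]([C:1](C)=[O:2])[c:9]1cccc(C2CC2)c1`. As drawn, from left to right, this step is a Chapman rearrangement.

B: Which bonds change?

A: C9-N5 forms and C9-O2 breaks. O2-C1 rises to a double bond, and C1-N5 drops to a single bond. The aryl group moves from O2 to N5.

B: What would one expect from the structures alone?

A: The forecaster pictured N5 adding to C9 with its lone pair while C9-O2 stretched. The forecaster reasoned that the cyclic array of C9, O2, C1 and N5 would cost energy. It reasoned that C9 would turn pyramidal and that the ring would distort.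

B: And the cyclopropyl group?

A: The forecaster judged that this meta group would neither help nor hinder C9 much. The forecaster concluded that no group on the ring would ease the climb, and it set its figure for the barrier on those grounds.

B: Which bond should move first, on that reasoning?

A: The forecaster argued that N5 would have to engage C9 before C9-O2 could let go. C9-N5 should lead and C9-O2 should lag within one concerted event. The transition state should sit near the middle of the path. The path should run as one continuous stage.

B: Now the calculation.

A: For its numbers, unless something else is named, an energy here is an electronic energy at B3LYP-D3(BJ)/def2-SVP in the gas phase, and a barrier is counted from the minimum at the reactant end of the path. The charges are IAO charges and the bond orders are of Wiberg's kind, in the IAO basis.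

B: Where do C9-N5 and C9-O2 stand on the climb?

A: 24% into the stretch of the path in which the bonds change, the electronic energy at B3LYP-D3(BJ)/def2-SVP in the gas phase stands at 33.1 kcal/mol above the minimum at the reactant end of the path; C9-N5 is 2.01 Å long (bond order 0.23), C9-O2 is 1.54 Å long (0.81).

B: Where does the transition state lie?

A: The transition state comes at 43% of the stretch of the path in which the bonds change. The blind forecast that the transition state would be central holds: judged by how far the bond changes have come, the transition state is central.

B: How high does it stand?

A: The climb comes out as a barrier in electronic energy above the minimum at the reactant end of the path at B3LYP-D3(BJ)/def2-SVP in the gas phase that comes to 40.8 kcal/mol. Beside it stands a barrier in electronic energy above the minimum at the reactant end of the path at ωB97M-V/def2-TZVP//B3LYP-D3(BJ)/def2-SVP in the gas phase that comes to 41.1 kcal/mol. On the height, the blind forecast of 42.0 kcal/mol for the barrier in electronic energy above the minimum at the reactant end of the path at B3LYP-D3(BJ)/def2-SVP in the gas phase lies 1.2 kcal/mol over the calculated value and counts as a hit.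

B: Do C9-N5 and C9-O2 change together or one after the other?

A: C9-N5 is half changed at 44% of the stretch of the path in which the bonds change, and C9-O2 is half changed at 48% of that stretch. The blind forecast that C9-N5 would change before C9-O2 along the path stays open: the calculation does not settle it.

B: And the shape of the path?

A: The forecast that the path would run in one stage holds: the path has a single stage.

B: What do C9-N5 and C9-O2 look like further along?

A: 74% into the stretch of the path in which the bonds change, the electronic energy at B3LYP-D3(BJ)/def2-SVP in the gas phase stands at 18.2 kcal/mol above the minimum at the reactant end of the path; C9-N5 is 1.58 Å long (bond order 0.88), C9-O2 is 2.05 Å long (0.13). The point at 74% of that stretch is not the path's end: its energy stands 37.0 kcal/mol above the minimum at the product end of the path. The calculation gives a -18.8 kcal/mol reaction energy in electronic energy between the minima at the two ends of the path at B3LYP-D3(BJ)/def2-SVP in the gas phase.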